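The forecaster saw the drawn structures, the bonds that change, the level and the medium, and it saw none of the calculation's numbers. It had no energies, lengths or charges to lean on, only the atoms and how they are joined. Here is the reaction as drawn: `Fc1ccccc1[C:7]#[N+:9][S-:4].NC(=O)[CH:2]=[CH2:5]>>NC(=O)[C@@H:2]1[S:4][N:9]=[C:7](c2ccccc2F)[CH2:5]1`.

As drawn, from left to right, this step is a 1,3-dipolar cycloaddition of a nitrile sulfide to an alkene.

Partner A is `Fc1ccccc1[C:7]#[N+:9][S-:4]`, which bears S4, C7 and N9, and partner B is `[CH2:5]=[CH:2]C(N)=O`, which bears C2 and C5. On the page, C7-C5 and S4-C2 are the two bonds that form. C7 carries the fluorophenyl ring, C2 carries the amide group and C5 is the methylene end of the alkene. The product is a five-membered ring holding sulfur, nitrogen and three carbons.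

What would a chemist make of this from the structures alone? The forecaster reasoned that partner A was a weakly bound, high-energy species with a soft, polarizable sulfur. It reasoned that the amide lowered the acceptor orbital of partner B. The forecaster concluded that these two features should ease the climb above the separated molecules. The forecaster argued that C7-C5 joined a small, hard pair of atoms at the more electrophilic alkene carbon. It expected S4-C2 to stand longer at the transition state because of the large, soft sulfur and the less electrophilic C2. The forecaster reasoned that closing a ring from an unstable dipole was strongly exothermic. It concluded that the transition state should stand early on the path.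

Now to the calculation. Unless something else is named, an energy here is an electronic energy with zero-point energy at ωB97M-V/def2-TZVP on geometries from B3LYP-D3(BJ)/def2-SVP in the gas phase, and a barrier is counted from the separated molecules. The climb for this step comes out as a 6.9 kcal/mol barrier in electronic energy with zero-point energy above the separated molecules at ωB97M-V/def2-TZVP//B3LYP-D3(BJ)/def2-SVP in the gas phase. The blind forecast of 11.0 kcal/mol for the barrier in electronic energy with zero-point energy above the separated molecules at ωB97M-V/def2-TZVP//B3LYP-D3(BJ)/def2-SVP in the gas phase came out 4.1 kcal/mol too high. For the whole step, the calculation has a reaction energy of -50.0 kcal/mol in electronic energy with zero-point energy between the separate, relaxed molecules of the two sides at ωB97M-V/def2-TZVP//B3LYP-D3(BJ)/def2-SVP in the gas phase. The path has a single stage, and the saddle point on it carries a single imaginary frequency of 321i cm-1.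

The next question is what the reshaping of each molecule costs. The electronic distortion energy of partner B at B3LYP-D3(BJ)/def2-SVP in the gas phase, 3.9 kcal/mol, is smaller than that of partner A, 13.0 kcal/mol. Set beside those two costs is an electronic interaction energy of -15.4 kcal/mol between the two distorted partners at the transition state at B3LYP-D3(BJ)/def2-SVP in the gas phase.

Now to the geometry of the new bonds, taken one at a time. The optimised structure has C7-C5 at 2.22 Å at the transition state. The forecast of 2.20 Å for C7-C5 came out 0.02 Å too short, which counts as a hit. At the sulfur end of partner A, the calculation has S4-C2 at 2.80 Å. The forecast of 2.60 Å for S4-C2 came out 0.20 Å too short. For scale, the path closes with C7-C5 at 1.53 Å at the product end of the path and S4-C2 at 1.85 Å.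

Next comes the bonding at the saddle point. Charges are IAO charges and bond orders are Wiberg bond orders in the IAO basis, at B3LYP-D3(BJ)/def2-SVP. The two new bonds show a C7-C5 bond order of 0.29 at the transition state and an S4-C2 bond order of 0.21. The carbon-nitrogen link of partner A and the carbon-carbon link of partner B, the two old multiple bonds, show a C7-N9 bond order of 2.11 and a C5-C2 bond order of 1.63. Between the molecules, partner A has given up 0.06 e of charge at the transition state, and partner B has taken up 0.06 e of charge at the transition state. On sulfur itself the path has S4 with a charge of -0.11 e at the reactant end of the path and S4 with a charge of 0.06 e at the transition state. As a share of the full change, C7-C5 stands at 30% of its change in bond order, and S4-C2 stands at 22% of its change in bond order. The two forming bonds have made 26% of their change in bond order on average, with a synchronicity of 0.85 at the transition state. The blind forecast that the transition state would be early holds: this is an early transition state.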